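`N/[C:6]([C:9](=O)[CH2:1]O)=[CH:5]/O`

The reacting atoms C1, C9, C6 and C5 close a ring of four atoms at the transition state, and the whole event is the passage of one carbon across that ring. In the reactant `N/[C:6]([C:9](=O)[CH2:1]O)=[CH:5]/O` the hydroxymethyl carbon C1 is bonded to the carbonyl carbon C9. C9 is bonded to C6, which carries the amino group, and C6 is joined by a double bond to C5, the carbon that bears a hydroxyl group and one hydrogen. In the product `N[C:6](=[C:9]=O)[C@H:5](O)[CH2:1]O` the hydroxymethyl group stands on C5. Two events are therefore needed as drawn: C1-C9 breaks and C1-C5 forms. The two remaining edges of the ring adjust as well: C9-C6 rises to a double bond, which leaves C9 doubly bonded both to C6 and to its oxygen, and C6-C5 drops to a single bond, which makes C5 a carbon with four different neighbours. The migrating carbon keeps its two hydrogens and its hydroxyl group throughout.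

Several things are open. How far from C9 does C1 stand when its contact with C5 begins to count? Where on the path does the transition state lie? Do the bonds change in one stage or in several? And how high is the barrier for moving a carbon across a ring of four atoms?

Two conventions are needed on the way: the bond orders are of Wiberg's kind, in the IAO basis and the charges are IAO charges, and barriers are counted from the minimum at the reactant end of the path; unless something else is named they are given in electronic energy, in the gas phase, at B3LYP-D3(BJ)/def2-SVP. The place to look on the reactant side is the migrating carbon and its two partners: at 26% of the stretch of the path in which the bonds change the electronic energy at B3LYP-D3(BJ)/def2-SVP in the gas phase is 67.9 kcal/mol above the minimum at the reactant end of the path, with C1-C5 at 2.38 Å (bond order 0.09), C1-C9 at 1.90 Å (0.70). The next thing to locate is the saddle point itself; according to the calculation, the transition state lies at 46% of the stretch of the path in which the bonds change, and judged by how far the bond changes have come, the transition state is central. As for the course of the bond changes, along the path the bonds change in one stage. Each of the two bonds to C1 has its own midpoint: C1-C9 is half changed at 41% of the stretch of the path in which the bonds change, and C1-C5 is half changed at 55% of that stretch.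

The height of the saddle point comes next. The path itself has an 80.2 kcal/mol barrier in electronic energy above the minimum at the reactant end of the path at B3LYP-D3(BJ)/def2-SVP in the gas phase. On the same geometries the second method yields an 81.2 kcal/mol barrier in electronic energy above the minimum at the reactant end of the path at ωB97M-V/def2-TZVP//B3LYP-D3(BJ)/def2-SVP in the gas phase.

What remains is the product side, where the question is how C1 stands between its former partner C9 and its new partner C5; here at 97% of the stretch of the path in which the bonds change the electronic energy at B3LYP-D3(BJ)/def2-SVP in the gas phase is 41.6 kcal/mol above the minimum at the reactant end of the path, with C1-C5 at 1.74 Å (bond order 0.89), C1-C9 at 2.43 Å (0.03).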